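In the reactant `c1cc([C@H:4]2[CH:5]=[CH:6][CH2:7]2)co1`, a cyclobutene, the saturated carbon C4 bears a furan ring and one hydrogen. Next to it stands C5, which is joined to C6 by the only double bond of the four-membered ring. C7 is a methylene carbon bonded to both C6 and C4, and it closes the ring. The furan ring is attached to C4 by a single bond, and none of its own bonds stands among those that change. Opening the ring means that C4-C7 breaks, C4-C5 rises to a double bond, C6-C7 rises to a double bond and C5-C6 drops to a single bond. The same four changes serve both paths. The fork lies in the arrangement about C4-C5 in the product: the Z-alkene path ends at `C=C/C=C\c1ccoc1` and the E-alkene path at `C=C/C=C/c1ccoc1`.

From the structures alone, one would expect the two paths to part over the sense in which C4 rotates. The forecaster pictured the furyl group turning inward toward C6 and C7 on the Z-alkene path and outward on the E-alkene path. The forecaster reasoned that the filled pi system of an inward group would repel the electron density of the breaking C4-C7 bond. It reasoned that outward rotation would let that density flow into the C4-C5 double bond. The forecaster expected that inward rotation would also bring the flat ring into close contact with the hydrogens on C6 and C7. The forecaster judged that outward rotation would avoid both penalties. The forecaster expected that the E-alkene path would have the clearly lower barrier. The forecaster judged that the electronic penalty would be moderate and that the furyl group would be too small to make the inward path prohibitive. It thought that the gap between the paths would be moderate as well.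

The level is ωB97M-V/def2-TZVP//B3LYP-D3(BJ)/def2-SVP in the gas phase and the energies are given in electronic energy, unless something else is named; a barrier is counted from the reactant at its lowest located minimum. On the order of the two paths, the blind forecast that the E-alkene path would have the lower barrier holds: the barrier in electronic energy above the reactant at its lowest located minimum at ωB97M-V/def2-TZVP//B3LYP-D3(BJ)/def2-SVP in the gas phase on the Z-alkene path, 39.7 kcal/mol, is higher than that on the E-alkene path, 31.8 kcal/mol. Turning to the size of the separation, the blind forecast of 5.0 kcal/mol for the gap by which the E-alkene path would lie below the other, both barriers taken in electronic energy above the reactant at its lowest located minimum at ωB97M-V/def2-TZVP//B3LYP-D3(BJ)/def2-SVP in the gas phase, came out 2.9 kcal/mol too small.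

The paths share their reactant, and with it the zero of both barriers. In the calculation, the E-alkene path is favoured over the Z-alkene path, of the paths computed, and the barrier in electronic energy above the reactant at its lowest located minimum at ωB97M-V/def2-TZVP//B3LYP-D3(BJ)/def2-SVP in the gas phase of the E-alkene path lies 7.9 kcal/mol below that of the Z-alkene path.

What the calculation offers on the two saddle points is one distance and one statement of position, and the discussion here stays with those. Set side by side, C4-C7 at the Z-alkene transition state, 2.20 Å, is longer than that bond at the E-alkene transition state, 2.14 Å. As for position along the path, the transition state is central in both paths.

Beyond each saddle point lie the two dienes, and the reaction energy in electronic energy between the separate, relaxed molecules of the two sides at ωB97M-V/def2-TZVP//B3LYP-D3(BJ)/def2-SVP in the gas phase on the Z-alkene path, -9.8 kcal/mol, is higher than that on the E-alkene path, -12.5 kcal/mol. A second pair of barriers completes the case, and the barrier in electronic energy above the reactant at its lowest located minimum at B3LYP-D3(BJ)/def2-SVP in the gas phase on the Z-alkene path, 35.5 kcal/mol, is higher than that on the E-alkene path, 27.8 kcal/mol.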